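A: On seeing `CS[C:1](=[S:2])[O:5][CH2:4][CH2:6]C1CCC1>>CS[C:1]([SH:2])=[O:5].C1CC([CH:6]=[CH2:4])C1`, the forecaster thought of a single cyclic shift through a ring of six atoms: S2, C1, O5, C4, C6 and H6.

B: The step drawn here, read from left to right, is a Chugaev elimination. What can be read off the drawing before anything is estimated?

A: On the left, C1 carries a methylthio group, a double bond to S2 and a single bond to O5. O5 is bonded to the methylene carbon C4, and C4 to C6. C6 bears H6, a second hydrogen and a cyclobutyl ring of four carbons. On the right, the former H6 sits on S2, and C1 keeps its methylthio group. The other product is a terminal alkene with the cyclobutyl ring on C6.

B: So which bonds are drawn as changing?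

A: H6-S2 forms, while H6-C6 and C4-O5 break. That makes one bond formed and two broken. C6-C4 rises to a double bond, O5-C1 rises to a double bond, and C1-S2 drops to a single bond.

B: How did the forecaster get to a height for the climb?

A: The forecaster reasoned that a ring of six atoms would keep the barrier under that of a four-centre elimination. Only moderate heat should be needed, and the forecaster inferred its figure from that.

B: And the hydrogen in transit?

A: The forecaster pictured H6 roughly midway between C6 and S2. H6-C6 should be clearly stretched, and H6-S2 should be somewhat longer than a finished sulfur-hydrogen bond.

B: What about the overall look of the transition state?

A: The forecaster reasoned that C4 as a primary carbon would carry little carbocation character, so the transition state would be fairly synchronous. It judged the step to involve substantial bond breaking and to be roughly thermoneutral or mildly endothermic, and it concluded that the transition state would be central.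

B: Now the calculation. Take the hydrogen's two distances one at a time.

A: Start on the carbon side. The path opens with an H6-C6 distance of 1.10 Å at the reactant end of the path, and the optimised structure has an H6-C6 distance of 1.23 Å at the transition state. The forecast of 1.35 Å for H6-C6 was 0.12 Å too long.

B: And on the sulfur side?

A: The path closes with an H6-S2 distance of 1.35 Å at the product end of the path. The structure at the saddle of the path has an H6-S2 distance of 1.84 Å at the transition state. The forecast of 1.65 Å for H6-S2 was 0.19 Å too short.

B: What happens to the bond between carbon and oxygen?

A: The calculation takes it from a C4-O5 distance of 1.44 Å at the reactant end of the path to a C4-O5 distance of 2.07 Å at the transition state.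

B: Distances alone leave the bonds hard to compare. How far has each one come?

A: The bond orders are of Wiberg's kind, in the IAO basis and the charges are IAO charges, at B3LYP-D3(BJ)/def2-SVP. H6-S2 stands at 31% of its change in bond order at the transition state, and H6-C6 stands at 37% of its change in bond order. C4-O5 stands at 65% of its change in bond order. The transition state is thus less synchronous than the forecaster expected. The three forming and breaking bonds have made 44% of their change in bond order on average. The blind forecast that the transition state would be central holds: this is a central transition state.

B: Which of the bonds has moved furthest?

A: C4-O5 is further along than H6-S2 at the transition state, and at the transition state, H6-C6 is less advanced than C4-O5. In the orders themselves, the bond order of C4-O5 at the transition state, 0.32, is smaller than that of H6-C6, 0.59.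

B: And along the path as a whole?

A: Along the path C4-O5 changes before H6-S2, and along the path H6-C6 lags behind C4-O5. The path runs in one stage.

B: What do the other bonds of the ring look like at that point?

A: Between the two carbons, the optimised structure has a C6-C4 bond order of 1.33 at the transition state. Around C1 it has an O5-C1 bond order of 1.51 and a C1-S2 bond order of 1.29.

B: Is the hydrogen lined up with the departing oxygen, or twisted away from it?

A: The computed geometry has an angle H6-C6-C4-O5 of 7° at the transition state.

B: Where does the charge go on the two heteroatoms of the ring?

A: O5 carries a charge of -0.30 e on O5 at the reactant end of the path, and then a charge of -0.42 e on O5 at the transition state. S2 carries a charge of -0.20 e on S2 at the reactant end of the path, and then a charge of -0.19 e on S2 at the transition state.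

B: That leaves the energies.

A: Unless something else is named, an energy here is an enthalpy at ωB97M-V/def2-TZVP on geometries from B3LYP-D3(BJ)/def2-SVP in the gas phase, and a barrier is counted from the reactant at its lowest located minimum. For the two ends of the step, the calculation has a 7.6 kcal/mol reaction energy in enthalpy between the separate, relaxed molecules of the two sides at ωB97M-V/def2-TZVP//B3LYP-D3(BJ)/def2-SVP in the gas phase.

B: And how high is the climb itself?

A: The calculation gives a barrier of 41.3 kcal/mol in enthalpy above the reactant at its lowest located minimum at ωB97M-V/def2-TZVP//B3LYP-D3(BJ)/def2-SVP in the gas phase. The blind forecast of 33.0 kcal/mol for the barrier in enthalpy above the reactant at its lowest located minimum at ωB97M-V/def2-TZVP//B3LYP-D3(BJ)/def2-SVP in the gas phase was 8.3 kcal/mol too low.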